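A: Start with what is drawn. The reaction is `N#Cc1cccc([CH:6]=[O+:4][BH3-:9])c1>>N#Cc1cccc([CH2:6][O:4][BH2:9])c1`. C6 carries one hydrogen and a benzene ring with a cyano group at the meta position, and it is double-bonded to O4. O4 has a formal positive charge and is bonded to B9, which has a formal negative charge and three hydrogens, H9 among them.

B: Which bonds change as drawn?

A: H9-C6 forms and B9-H9 breaks. C6-O4 drops to a single bond. C6 goes from three neighbours to four, B9 goes from four neighbours to three, and the formal charges are gone in the product. The benzene ring and the cyano group are drawn alike on both sides.

A: As drawn, from left to right, this step is a hydride shift from boron to carbon in the Lewis adduct of a borane and a carbonyl compound.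

B: How high is the barrier? And when somebody quotes "the barrier" of this saddle point, which number is meant? How far apart do the kinds of energy stand, and how far apart the levels?

A: One convention comes before any number: energies are given in electronic energy at ωB97M-V/def2-TZVP//B3LYP-D3(BJ)/def2-SVP in the gas phase, unless something else is named, and a barrier is counted from the reactant at its lowest located minimum. For this saddle point the calculation gives a barrier in electronic energy above the reactant at its lowest located minimum at ωB97M-V/def2-TZVP//B3LYP-D3(BJ)/def2-SVP in the gas phase that comes to 13.2 kcal/mol.

B: That is the bare electronic energy. What comes with zero-point energy?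

A: The computed value is a barrier in electronic energy with zero-point energy above the reactant at its lowest located minimum at ωB97M-V/def2-TZVP//B3LYP-D3(BJ)/def2-SVP in the gas phase that comes to 12.3 kcal/mol.

B: And enthalpy?

A: The enthalpy of activation is the enthalpy of the saddle point minus the enthalpy of the reactant. Here the calculation arrives at a barrier in enthalpy above the reactant at its lowest located minimum at ωB97M-V/def2-TZVP//B3LYP-D3(BJ)/def2-SVP in the gas phase that comes to 12.0 kcal/mol.

B: What comes next?

A: The starting variant is a barrier in free energy (harmonic, 1 atm) above the reactant at its lowest located minimum at ωB97M-V/def2-TZVP//B3LYP-D3(BJ)/def2-SVP in the gas phase that comes to 12.6 kcal/mol.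

B: What of the treatment of the low modes?

A: That variant is a barrier in free energy (low modes after Grimme, 1 atm) above the reactant at its lowest located minimum at ωB97M-V/def2-TZVP//B3LYP-D3(BJ)/def2-SVP in the gas phase that comes to 12.6 kcal/mol.

B: And the standard state?

A: Switching it brings a barrier in free energy (harmonic, 1 M) above the reactant at its lowest located minimum at ωB97M-V/def2-TZVP//B3LYP-D3(BJ)/def2-SVP in the gas phase that comes to 12.6 kcal/mol. The fourth variant is a barrier in free energy (low modes after Grimme, 1 M) above the reactant at its lowest located minimum at ωB97M-V/def2-TZVP//B3LYP-D3(BJ)/def2-SVP in the gas phase that comes to 12.6 kcal/mol.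

B: Keep the geometries and change the level. What then?

A: The barrier in electronic energy above the reactant at its lowest located minimum in the gas phase, always with the saddle point and the minima on both sides as optimised at B3LYP-D3(BJ)/def2-SVP, comes to 15.3 kcal/mol at B3LYP-D3(BJ)/def2-SVP, 13.4 kcal/mol at M06-2X/def2-TZVP, 13.8 kcal/mol at ωB97X-D/def2-TZVP and 13.2 kcal/mol at ωB97M-V/def2-TZVP.

B: Counted against the level of the geometries themselves?

A: The first comparison runs like this: in electronic energy in the gas phase, the change from B3LYP-D3(BJ)/def2-SVP to M06-2X/def2-TZVP//B3LYP-D3(BJ)/def2-SVP lowers the barrier, counted from the reactant at its lowest located minimum, by 1.9 kcal/mol. Beside it, in electronic energy in the gas phase, the change from B3LYP-D3(BJ)/def2-SVP to ωB97X-D/def2-TZVP//B3LYP-D3(BJ)/def2-SVP lowers the barrier, counted from the reactant at its lowest located minimum, by 1.5 kcal/mol.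

B: And the continuum models?

A: The first pair: going from the gas phase to a conductor-like polarizable continuum model of acetonitrile at B3LYP-D3(BJ)/def2-SVP, in electronic energy, raises the barrier, counted from the reactant at its lowest located minimum, by 3.2 kcal/mol, and going from the gas phase to the SMD (solvation model based on density) continuum model of acetonitrile at B3LYP-D3(BJ)/def2-SVP, in electronic energy, raises the barrier, counted from the reactant at its lowest located minimum, by 3.7 kcal/mol. The second pair: going from the gas phase to a conductor-like polarizable continuum model of toluene at B3LYP-D3(BJ)/def2-SVP, in electronic energy, raises the barrier, counted from the reactant at its lowest located minimum, by 1.8 kcal/mol, and going from the gas phase to the SMD (solvation model based on density) continuum model of toluene at B3LYP-D3(BJ)/def2-SVP, in electronic energy, raises the barrier, counted from the reactant at its lowest located minimum, by 1.6 kcal/mol.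

B: Where does the step lead?

A: The path shows a -33.9 kcal/mol reaction energy in electronic energy between the minima at the two ends of the path at B3LYP-D3(BJ)/def2-SVP in the gas phase. The calculation reports a -36.6 kcal/mol reaction energy in electronic energy between the minima at the two ends of the path at ωB97M-V/def2-TZVP//B3LYP-D3(BJ)/def2-SVP in the gas phase.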